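`CC[N+:8](=[CH2:4])[O-:1].N#C[C:9](C#N)=[CH2:2]>>CC[N:8]1[CH2:4][CH2:2][C:9](C#N)(C#N)[O:1]1`

`CC(C)(C)[N+:8](=[CH2:4])[O-:1].N#C[C:9](C#N)=[CH2:2]>>CC(C)(C)[N:8]1[CH2:4][CH2:2][C:9](C#N)(C#N)[O:1]1`

The two reactions shown share their class: either one, taken from left to right as drawn, is a 1,3-dipolar cycloaddition of a nitrone to an alkene.

The single change between the two reactions is the group on N8: the ethyl member has an ethyl group there, the tert-butyl member a tert-butyl group. On the left-hand side of each reaction stand two molecules. One is the nitrone, in which N8 carries that group, a double bond to the methylene carbon C4 and a single bond to O1, with a formal positive charge on N8 and a formal negative charge on O1. The other, the same molecule in both members, is an alkene whose carbon C9 bears two cyano groups and is double-bonded to the methylene carbon C2. On the right-hand side stands one neutral molecule with a ring of five atoms, running N8, C4, C2, C9, O1. The bonds C4-C2 and O1-C9 are new there. C4-N8 drops to a single bond, C2-C9 drops to a single bond, and both formal charges are gone. The changed group sits on N8 on each side: on an atom whose bond to C4 changes, and next to C4 and O1, the atoms that carry the new bonds.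

A difference of 1.0 kcal/mol or less is too close to call; above that, the lower reaction energy is the more negative or less positive one; the level B3LYP-D3(BJ)/def2-SVP and electronic energy are common to the four reaction energies; both reaction energies are defined alike: the difference between the separate, relaxed molecules of the two sides, with the left-hand side subtracted; structures are not part of the comparison: reactants and products are the gas-phase ones in both media.

The reaction energies in the gas phase are -24.2 kcal/mol (the ethyl member) and -23.3 kcal/mol (the tert-butyl member): too close to call, the difference being 0.9 kcal/mol.

For the reaction energy in a conductor-like polarizable continuum model of acetonitrile the calculation returns -19.9 kcal/mol for the ethyl member and -18.2 kcal/mol for the tert-butyl member: a difference of 1.7 kcal/mol, and the ethyl member lies lower.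

On paper, the tert-butyl member's reaction forwards and the ethyl member's backwards add up to an exchange, whose energy is the tert-butyl member's reaction energy less the ethyl member's.

As the medium changes, the ethyl member's reaction energy shifts by +4.3 kcal/mol, the tert-butyl member's by +5.1 kcal/mol; that takes the difference from +0.9 kcal/mol to +1.7 kcal/mol: a change of 0.8 kcal/mol.

The count for this class covers 286 pairs built from 353 reactions: by size, reaction energies shift by 3.9 kcal/mol in the median and differences change by 0.7 kcal/mol; eight in ten differences change by no more than 1.4 kcal/mol; a lower member can be named in the gas phase in 195 pairs: in the conductor-like model of acetonitrile the same member is lower in 161, the other in none, and the call is too close in 34; this pair was itself counted.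

For one more pair from the class, the difference in the gas phase serves as the estimate in the conductor-like model of acetonitrile, to within 1.4 kcal/mol eight times out of ten; the ranking is kept in 161 of 195 ranked pairs; one reaction energy alone shifts by 3.9 kcal/mol in the median, at least double the 0.7 kcal/mol of a difference; what is measured is the change of medium, not the error of the continuum model.

The rule, applied to this pair, misses by 0.8 kcal/mol, within the 1.4 kcal/mol allowed; in the gas phase no lower member can be named, while in the conductor-like model of acetonitrile the ethyl member lies lower.

How often such an estimate holds was counted on some computed cases of the class; for further cases it may hold less often.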